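Let us start with what stands on the board, `C[C:8](O)([OH:3])[CH:7](C)[C:1](O)=[O:5]`. C8 carries a methyl group and two hydroxyl groups, one of them the O3-H3 hydroxyl, and it is joined to C7. C7 carries a methyl group and a hydrogen, and its other neighbour is C1, the carbon of the carboxylic acid group, with the doubly bonded oxygen O5 and a hydroxyl group of its own. On the product side we have `C[C:8](O)=[O:3]` and `C[CH:7]=[C:1](O)[OH:5]`. So H3 has to leave O3 and end up on O5, and the carbon chain has to come apart between C8 and C7. In labels: O5-H3 forms, O3-H3 breaks, C8-C7 breaks. As drawn, C8-O3 rises to a double bond, C1-C7 rises to a double bond, and C1-O5 drops to a single bond. If we go round H3, O3, C8, C7, C1 and O5, the reacting atoms form a ring of six.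

Before we look at any number, here is what a forecaster made of these structures alone. The forecaster pictured a cyclic hydrogen shift coupled to a fragmentation, with a single saddle point and no intermediate, so the path should run in one stage. The forecaster reasoned that the gain would come from turning the hydrated carbon into an acid carbonyl, while the cost was thought to be a full carbon-carbon bond and a high-energy enediol. The barrier was expected to be that of neutral hydrogen-shift fragmentations through such a ring, and the forecaster thought that the methyl group on C7 and the second hydroxyl group on C8 would keep it from being higher. The forecaster argued that the light atom would move first, so that O3-H3 should change before C8-C7. Hydrogen motion past the midpoint and carbon separation short of it would, in the forecaster's view, make a central transition state.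

Now we walk the path, and we need two conventions. On the energies, barriers are counted from the minimum at the reactant end of the path; unless something else is named they are given in electronic energy, in the gas phase, at B3LYP-D3(BJ)/def2-SVP. On the bonds, by bond order is meant the Wiberg bond order in the IAO basis, by charge the IAO charge.

We begin near the reactant end and look at where H3 stands between its two oxygens and how long the carbon-carbon bond is: at 4% of the stretch of the path in which the bonds change the electronic energy at B3LYP-D3(BJ)/def2-SVP in the gas phase is 9.7 kcal/mol above the minimum at the reactant end of the path, with O5-H3 at 1.69 Å (bond order 0.10), O3-H3 at 0.98 Å (0.76), C8-C7 at 1.68 Å (0.85).

Next we go toward the middle of the stretch and keep the same three bonds in view: at 51% of that stretch the energy is 31.7 kcal/mol, with O5-H3 at 1.37 Å (bond order 0.26), O3-H3 at 1.05 Å (0.60), C8-C7 at 2.16 Å (0.48).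

Where is the top? The transition state comes at 58% of the stretch of the path in which the bonds change. The climb comes out as a 34.3 kcal/mol barrier in electronic energy above the minimum at the reactant end of the path at B3LYP-D3(BJ)/def2-SVP in the gas phase. On the same geometries the second functional yields a 40.4 kcal/mol barrier in electronic energy above the minimum at the reactant end of the path at ωB97M-V/def2-TZVP//B3LYP-D3(BJ)/def2-SVP in the gas phase. As to the height, the blind forecast of 33.0 kcal/mol for the barrier in electronic energy above the minimum at the reactant end of the path at B3LYP-D3(BJ)/def2-SVP in the gas phase came out 1.3 kcal/mol too low, which counts as a hit.

What of the two bonds to H3? In the calculation, along the path O5-H3 and O3-H3 change together. The blind forecast that the path would run in one stage holds: along the path the bonds change in one stage. For the place of the saddle point, the forecast that the transition state would be central holds: judged by how far the bond changes have come, the transition state is central. That leaves the sequence of hydrogen transfer and chain cleavage: the forecast that O3-H3 would change before C8-C7 along the path has the numbers leaning against it, since they put C8-C7 ahead, though not by enough on every measure for a firm call.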